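`C[B@H-:1](c1ccc(Cl)cc1)[N+:4](C)=[CH2:3]`

A: The bond to make is H1-C3 and the bond to break is B1-H1, and the whole change runs like this: `C[B@H-:1](c1ccc(Cl)cc1)[N+:4](C)=[CH2:3]>>C[B:1](c1ccc(Cl)cc1)[N:4](C)[CH3:3]`.

B: What does each atom hold on the left side?

A: B1 carries a methyl group, a chlorophenyl ring and H1, and it is joined to N4. N4 carries a second methyl group and a double bond to C3, a methylene end. The formal charges are minus on B1 and plus on N4.

B: And on the right side?

A: The former H1 is bonded to C3, C3-N4 drops to a single bond, and C3 is now a methyl group. N4 then holds two methyl groups and B1, and B1 holds its methyl group, its ring and N4. Both formal charges are gone.

B: So H1 has to pass from B1 to C3, and these two atoms are both bonded to N4. What kind of step is this?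

A: As drawn, from left to right, this step is a hydride shift from boron to carbon in the Lewis adduct of a borane and an imine. The step starts from the Lewis adduct of the borane and the imine, and the B-N bond stays; the saddle point and the path are computed here for that adduct alone, in the gas phase.

B: Which conventions do the numbers carry?

A: Unless something else is named, barriers are counted from the minimum at the reactant end of the path and given in electronic energy, in the gas phase, at B3LYP-D3(BJ)/def2-SVP. The bond orders are of Wiberg's kind, in the IAO basis.

B: Take the path from the reactant end. Where does H1 stand at the opening of the stretch?

A: For H1 between B1 and C3, 3% into the stretch of the path in which the bonds change, the electronic energy at B3LYP-D3(BJ)/def2-SVP in the gas phase stands at 28.1 kcal/mol above the minimum at the reactant end of the path; H1-C3 is 2.12 Å long (bond order 0.04), B1-H1 is 1.24 Å long (0.87).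

B: Where does the transition state lie?

A: The transition state comes at 24% of the stretch of the path in which the bonds change.

B: How high does it stand?

A: The saddle point has a barrier that comes to 29.6 kcal/mol above the minimum at the reactant end of the path, in electronic energy at B3LYP-D3(BJ)/def2-SVP in the gas phase. Beside it stands a barrier that comes to 28.9 kcal/mol above the minimum at the reactant end of the path, in electronic energy at ωB97M-V/def2-TZVP//B3LYP-D3(BJ)/def2-SVP in the gas phase.

B: How far have H1-C3 and B1-H1 moved at that saddle point, taken as an average?

A: At the transition state the two forming and breaking bonds stand, on average, at 17% of their change in bond order; under 40% counts as early and over 60% as late, so it is early; the per cent of the stretch measures something else, the place on the way. The path runs in one stage.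

B: Back to H1. Where does it stand on the far side of the saddle point?

A: Again for H1 between B1 and C3, 73% into the stretch of the path in which the bonds change, the electronic energy at B3LYP-D3(BJ)/def2-SVP in the gas phase stands at 11.1 kcal/mol above the minimum at the reactant end of the path; H1-C3 is 1.16 Å long (bond order 0.75), B1-H1 is 1.67 Å long (0.15). At 73% of that stretch the path is not yet at its end: the energy there lies 43.8 kcal/mol above the minimum at the product end of the path. The calculation gives a reaction energy of -32.7 kcal/mol between the minima at the two ends of the path, in electronic energy at B3LYP-D3(BJ)/def2-SVP in the gas phase.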